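`[H]/N=[CH:4]/[C:3](=O)O.N/[N:8]=[CH:5]/[NH2:1]`

Let us start with what hangs on the atoms in the drawing. In one molecule, C4 is an imine carbon: it carries one hydrogen, a double bond to nitrogen and, through C3, a carboxyl group. In the other, C5 carries one hydrogen, a single bond to the amino nitrogen N1, which bears H1, and a double bond to N8, which has an amino group of its own. The reaction as drawn is `[H]/N=[CH:4]/[C:3](=O)O.N/[N:8]=[CH:5]/[NH2:1]>>[H]/[N:1]=[CH:5]/[N:8](N)[C:3](=O)O.N=[CH2:4]`.

Reading across the arrow, C3 leaves C4 and lands on N8, and H1 leaves N1 and lands on C4. So C3-N8 and C4-H1 form, while C3-C4 and N1-H1 break. That makes two bonds formed and two broken. N1-C5 rises to a double bond and C5-N8 drops to a single bond. On the right, the carboxyl group sits on N8 next to its amino group, and C4 remains as the carbon of a one-carbon imine with H1 on it. C3 keeps both of its oxygens throughout. At the transition state the reacting atoms form a ring of six atoms: H1, N1, C5, N8, C3 and C4.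

What should we look for, from these structures alone? The forecaster reasoned that N8 would attack the electrophilic C3 as the easiest motion. It reasoned that cleavage of C3-C4 and formation of C4-H1 would then come next. The forecaster argued that H1 would arrive at C4 last because C4 should become basic only once it had lost C3. That should leave a late transition state, with C3-N8 largely made while H1 would still sit mostly on N1. The forecaster pictured two stages through a single transition state: addition of N8 to C3, then fragmentation with transfer of H1. The forecaster thought that a carbon-carbon bond to an acyl carbon should be hard to break. It reasoned that a hydrogen shift from nitrogen to carbon would be a poor proton transfer. Both were expected to weigh on the barrier.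

Now we walk the path. Energies are given in electronic energy at B3LYP-D3(BJ)/def2-SVP in the gas phase, unless something else is named, and a barrier is counted from the complex of the two partners. Bond orders are Wiberg bond orders in the IAO basis. C3 changes its heavy-atom neighbour, so its two bonds go up on the left of the board. H1 changes its neighbour too, so its two bonds go up on the right. We stop at one place on the climb and read all four. At 50% of the stretch of the path in which the bonds change the electronic energy at B3LYP-D3(BJ)/def2-SVP in the gas phase is 29.3 kcal/mol above the complex of the two partners, with C4-H1 at 2.24 Å (bond order 0.02), C3-N8 at 1.66 Å (0.63), N1-H1 at 1.01 Å (0.86), C3-C4 at 1.65 Å (0.83).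

Do the four bonds move as one, or one after another? We take the pair at C3 and then the pair at H1. C3-N8 is half changed at 31% of the stretch of the path in which the bonds change, and C3-C4 is half changed at 70% of that stretch. N1-H1 is half changed at 87% of that stretch, and C4-H1 is half changed at 87% of that stretch. Along the path N1-H1 and C4-H1 change together. Along the path C3-N8 changes before C3-C4, and along the path C3-N8 changes before N1-H1. The blind forecast that C3-N8 would change before C4-H1 along the path holds: along the path C4-H1 lags behind C3-N8.

Next we go to the saddle point. Where does it lie? The transition state comes at 77% of the stretch of the path in which the bonds change. The same four bonds go back on the board for this place. At 77% of the stretch of the path in which the bonds change the electronic energy at B3LYP-D3(BJ)/def2-SVP in the gas phase is 50.3 kcal/mol above the complex of the two partners, with C4-H1 at 1.79 Å (bond order 0.16), C3-N8 at 1.51 Å (0.82), N1-H1 at 1.07 Å (0.72), C3-C4 at 2.20 Å (0.31). The point at 77% of that stretch is not the path's end: its energy stands 52.5 kcal/mol above the minimum at the product end of the path. The step has a -2.2 kcal/mol reaction energy in electronic energy between the minima at the two ends of the path at B3LYP-D3(BJ)/def2-SVP in the gas phase.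

How do the bonds stand against one another at the saddle point? At the transition state, C3-N8 is further along than C4-H1, and at the transition state, N1-H1 and C4-H1 are about equally far along. At the transition state, C4-H1 is less advanced than C3-C4, and at the transition state, N1-H1 is less advanced than C3-C4. As for its position, the blind forecast that the transition state would be late does not hold: judged by how far the bond changes have come, the transition state is central.

How high is this saddle point? The calculation gives a 50.3 kcal/mol barrier in electronic energy above the complex of the two partners at B3LYP-D3(BJ)/def2-SVP in the gas phase. Beside it stands a 53.9 kcal/mol barrier in electronic energy above the complex of the two partners at ωB97M-V/def2-TZVP//B3LYP-D3(BJ)/def2-SVP in the gas phase. The blind forecast of 38.0 kcal/mol for the barrier in electronic energy above the complex of the two partners at B3LYP-D3(BJ)/def2-SVP in the gas phase was 12.3 kcal/mol too low.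

And the shape of the whole path? The blind forecast that the path would run in two stages holds: the path runs in two stages through a single transition state, with no minimum between them.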